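Which bonds change when the two molecules of this step react, and what sits at the reacting atoms?

As drawn in `[N-:8]=[N+:3]=[O:9].CCC(=O)/[CH:1]=[CH:4]\C>>CCC(=O)[C@H:1]1[N:8]=[N:3][O:9][C@H:4]1C`, a carbonyl group that carries an ethyl group sits on C1, a methyl group sits on C4, and each of these two carbons bears one hydrogen. The step drawn here, read from left to right, is a 1,3-dipolar cycloaddition of nitrous oxide to an alkene.

Nitrous oxide, `[N-:8]=[N+:3]=[O:9]`, is a chain of three atoms, N8, N3 and O9, with a formal negative charge on the terminal N8 and a formal positive charge on the central N3. The alkene, `C/[CH:4]=[CH:1]\C(=O)CC`, is also a ketone, and its double bond is C4-C1. Two bonds form: O9-C4 joins the oxygen end of the chain to the carbon with the methyl group, and N8-C1 joins the nitrogen end to the carbon with the carbonyl group. C4-C1 drops to a single bond, and O9-N3 drops to a single bond. The product, `CCC(=O)[C@H:1]1[N:8]=[N:3][O:9][C@H:4]1C`, carries no formal charge and holds C1, N8, N3, O9 and C4 in one ring, where C1 and C4 each have four different neighbours.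

Every structure stays as optimised in the gas phase; a solvent model changes the energy alone; a barrier is counted from the separated molecules; every barrier here is an electronic energy at B3LYP-D3(BJ)/def2-SVP. This step has a barrier of 23.4 kcal/mol in a conductor-like polarizable continuum model of acetonitrile and one of 22.0 kcal/mol in the SMD (solvation model based on density) continuum model of acetonitrile: the change of model shifts the barrier by -1.4 kcal/mol. Taking the 284 counted steps of the class together, the shift of the barrier has -1.5 kcal/mol as its median and -1.9 kcal/mol to -1.2 kcal/mol as the span of eight in ten; this step is one of the counted; it lies within that span. Where a further step of this class comes in, the barrier in the SMD model of acetonitrile is estimated as the one in the conductor-like model of acetonitrile less 1.5 kcal/mol, the margin being 0.4 kcal/mol, the span's greatest distance from the median; the margin takes up the spread of the shift: how near a continuum model comes to a real solvent is another matter. Carried out on this step, the rule gives 23.4 kcal/mol less 1.5 kcal/mol, that is 21.9 kcal/mol, and the calculation in the SMD model of acetonitrile has 22.0 kcal/mol, a distance of 0.1 kcal/mol, inside the margin; the barrier in the conductor-like model of acetonitrile, left as it is, lies 1.4 kcal/mol from the value computed in the SMD model of acetonitrile.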